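`C[C@@H:5]1[C:6](=O)[CH:2]=[C:7]1c1ccccc1F>>C/[CH:5]=[C:7](\c1ccccc1F)[CH:2]=[C:6]=O`

`C[C@@H:5]1[C:6](=O)[CH:2]=[C:7]1c1cccnc1>>C/[CH:5]=[C:7](\c1cccnc1)[CH:2]=[C:6]=O`

Each of the two reactions drawn here, read from left to right, is an electrocyclic ring opening of a cyclobutenone to a vinylketene.

Common to the 2-fluorophenyl member and the 3-pyridyl member is the core of the reactant, a four-membered carbon ring with a carbonyl group and a ring double bond. Around that ring, C5 carries the methyl group and a hydrogen, C6 carries the carbonyl oxygen, C2 carries a hydrogen, and C7 carries the aromatic ring. C2 and C7 are the two ends of the ring double bond. In both members C6-C5 breaks, and no bond forms. In the same step C7-C5 rises to a double bond, C6-C2 rises to a double bond, and C2-C7 drops to a single bond. The group that is changed stands on C7, which is bonded directly to C5, one end of the bond that breaks. C7 itself keeps its three neighbours. In the 2-fluorophenyl member this group is a benzene ring with fluorine on the carbon next to the point of attachment; in the 3-pyridyl member it is a pyridine ring with one carbon between its nitrogen and the point of attachment. Each product is an open chain: C5 with its methyl group, double-bonded to C7 with its aromatic ring, then C2, then C6, which is double-bonded to both C2 and the oxygen.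

Gaps of 1.0 kcal/mol or less are left uncalled; the kind of energy and the medium stay the same throughout: electronic energy, in the gas phase; both members' barriers are counted from the reactant at its lowest located minimum; the geometries come from B3LYP-D3(BJ)/def2-SVP for both levels. The barriers at B3LYP-D3(BJ)/def2-SVP are 26.0 kcal/mol for the 2-fluorophenyl member and 25.0 kcal/mol for the 3-pyridyl member; the gap, 1.0 kcal/mol, is too close to call. For the 2-fluorophenyl member the barrier at ωB97M-V/def2-TZVP is 28.9 kcal/mol, for the 3-pyridyl member it is 27.8 kcal/mol, a gap of 1.1 kcal/mol with the 3-pyridyl member as the lower. Set against B3LYP-D3(BJ)/def2-SVP, ωB97M-V/def2-TZVP moves the 2-fluorophenyl member's barrier by +2.9 kcal/mol and the 3-pyridyl member's by +2.8 kcal/mol; the gap between the two, counted as the 3-pyridyl member's barrier less the 2-fluorophenyl member's, changes from -1.0 kcal/mol to -1.1 kcal/mol, by 0.1 kcal/mol. With 350 pairs of 307 reactions of this class counted, a single barrier moves by a median of 3.1 kcal/mol, the gap of a pair by a median of 0.5 kcal/mol, signs left aside; eight of ten gaps stay within 0.9 kcal/mol; taken over the 237 pairs whose gap is called at B3LYP-D3(BJ)/def2-SVP: the same order at ωB97M-V/def2-TZVP in 192, the other order in none, too close to call in 45; the class's count takes in this pair too. If a further pair of this class is in question, carry the gap over from B3LYP-D3(BJ)/def2-SVP to ωB97M-V/def2-TZVP unchanged and allow 0.9 kcal/mol, which covers eight cases of ten; a single barrier is another matter: its median move, 3.1 kcal/mol, is at least twice the gap's, 0.5 kcal/mol; these numbers leave aside how near either level comes to the truth. The gap of this pair moves by 0.1 kcal/mol, which lies within the 0.9 kcal/mol that covers eight cases of ten; too close to call at B3LYP-D3(BJ)/def2-SVP, the pair's order is called at ωB97M-V/def2-TZVP: the 3-pyridyl member has the lower barrier.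

How often such an estimate holds was counted on some computed cases of the class; for further cases it may hold less often.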